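What do the four cycloaddition paths open to `Brc1ccoc1` and `C=C(F)C(=O)OC` look like at their transition states, how high are their barriers, and what tells the transition states apart?

In the furan, labelled `Br[c:7]1[cH:6][cH:3]o[cH:9]1`, bromine sits on C7. The two ring carbons bonded to oxygen are C3 and C9: C9 stands next to the bromine-bearing C7, and C3 stands next to C6, which carries only hydrogen. In the alkene, labelled `COC(=O)[C:4](F)=[CH2:8]`, C4 carries fluorine and the methyl ester group, and its double-bond partner C8 is a methylene end. The furan offers C3 and C9 as its reacting ends and the alkene offers C4 and C8, so two pairings are open, and each pairing goes by two names, exo and endo.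

The exo para path makes C3-C4 and C9-C8 and leads to `COC(=O)[C@@:4]1(F)[CH2:8][C@H:9]2O[C@@H:3]1[CH:6]=[C:7]2Br`. The exo meta path makes C3-C8 and C9-C4 and leads to `COC(=O)[C@@:4]1(F)[CH2:8][C@@H:3]2[CH:6]=[C:7](Br)[C@H:9]1O2`. The endo meta path makes C3-C8 and C9-C4 too and leads to `COC(=O)[C@@:4]1(F)[CH2:8][C@H:3]2[CH:6]=[C:7](Br)[C@@H:9]1O2`, and the endo para path makes C3-C4 and C9-C8 and leads to `COC(=O)[C@:4]1(F)[CH2:8][C@H:9]2O[C@@H:3]1[CH:6]=[C:7]2Br`. Within a pairing, exo and endo share their bonds, and the products differ in drawn stereochemistry. On all four paths two bonds form, C6-C7 rises to a double bond, and C3-C6, C7-C9 and C4-C8 each drop to a single bond. At each transition state the reacting atoms form a ring of six atoms.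

How long are the two forming bonds on each path, how far have they come, and how high is each barrier? Does the para or the meta pairing, or the exo or the endo name, go with a distinct barrier?

Bond orders are Wiberg bond orders in the IAO basis, at B3LYP-D3(BJ)/def2-SVP. The exo para path shows C3-C4 at 2.41 Å and C9-C8 at 1.92 Å at the transition state of the exo para path and a synchronicity of 0.68 at the transition state of the exo para path. There, the two forming bonds have made 42% of their change in bond order on average at the transition state of the exo para path. Turning to energies, the level is ωB97M-V/def2-TZVP//B3LYP-D3(BJ)/def2-SVP in the gas phase and the energies are given in electronic energy, unless something else is named; a barrier is counted from the separated molecules. This path has a barrier on the exo para path of 18.9 kcal/mol in electronic energy above the separated molecules at ωB97M-V/def2-TZVP//B3LYP-D3(BJ)/def2-SVP in the gas phase.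

The exo meta path shows C3-C8 at 1.96 Å and C9-C4 at 2.35 Å at the transition state of the exo meta path and a synchronicity of 0.74 at the transition state of the exo meta path. There, the two forming bonds have made 43% of their change in bond order on average at the transition state of the exo meta path. This path has a barrier on the exo meta path of 20.0 kcal/mol in electronic energy above the separated molecules at ωB97M-V/def2-TZVP//B3LYP-D3(BJ)/def2-SVP in the gas phase.

The endo meta path shows C3-C8 at 1.97 Å and C9-C4 at 2.29 Å at the transition state of the endo meta path and a synchronicity of 0.77 at the transition state of the endo meta path. There, the two forming bonds have made 44% of their change in bond order on average at the transition state of the endo meta path. This path has a barrier on the endo meta path of 19.4 kcal/mol in electronic energy above the separated molecules at ωB97M-V/def2-TZVP//B3LYP-D3(BJ)/def2-SVP in the gas phase.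

The endo para path shows C3-C4 at 2.35 Å and C9-C8 at 1.94 Å at the transition state of the endo para path and a synchronicity of 0.71 at the transition state of the endo para path. There, the two forming bonds have made 43% of their change in bond order on average at the transition state of the endo para path. This path has a barrier on the endo para path of 18.9 kcal/mol in electronic energy above the separated molecules at ωB97M-V/def2-TZVP//B3LYP-D3(BJ)/def2-SVP in the gas phase.

Now the products drawn above. The exo para path comes to a reaction energy on the exo para path of -16.5 kcal/mol in electronic energy between the separate, relaxed molecules of the two sides at ωB97M-V/def2-TZVP//B3LYP-D3(BJ)/def2-SVP in the gas phase. The exo meta path comes to a reaction energy on the exo meta path of -15.7 kcal/mol in electronic energy between the separate, relaxed molecules of the two sides at ωB97M-V/def2-TZVP//B3LYP-D3(BJ)/def2-SVP in the gas phase. The endo meta path comes to a reaction energy on the endo meta path of -16.9 kcal/mol in electronic energy between the separate, relaxed molecules of the two sides at ωB97M-V/def2-TZVP//B3LYP-D3(BJ)/def2-SVP in the gas phase. The endo para path comes to a reaction energy on the endo para path of -16.5 kcal/mol in electronic energy between the separate, relaxed molecules of the two sides at ωB97M-V/def2-TZVP//B3LYP-D3(BJ)/def2-SVP in the gas phase.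

Next, the barriers side by side. Within the exo pair, the barrier in electronic energy above the separated molecules at ωB97M-V/def2-TZVP//B3LYP-D3(BJ)/def2-SVP in the gas phase on the exo para path, 18.9 kcal/mol, is lower than that on the exo meta path, 20.0 kcal/mol. Within the endo pair, the barrier in electronic energy above the separated molecules at ωB97M-V/def2-TZVP//B3LYP-D3(BJ)/def2-SVP in the gas phase on the endo para path, 18.9 kcal/mol, and that on the endo meta path, 19.4 kcal/mol, are about the same. Across the two para paths, the barrier in electronic energy above the separated molecules at ωB97M-V/def2-TZVP//B3LYP-D3(BJ)/def2-SVP in the gas phase of the endo para path and that of the exo para path lie 0.0 kcal/mol apart, which counts as about the same. The endo para path and the exo para path lie too close to name a winner. The series as a whole spans a range of 1.1 kcal/mol between the lowest and the highest value of the barrier in electronic energy above the separated molecules at ωB97M-V/def2-TZVP//B3LYP-D3(BJ)/def2-SVP in the gas phase in the series.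

Where does each transition state stand along its path? The transition state is central in all four paths.

Which of the two forming bonds is the shorter at each transition state? The bond at the methylene end is C9-C8 on the para paths and C3-C8 on the meta paths. For the exo para path, C3-C4 at the transition state of the exo para path, 2.41 Å, is longer than C9-C8, 1.92 Å, and C9-C8 is further along than C3-C4 at the transition state of the exo para path. For the endo para path, C9-C8 at the transition state of the endo para path, 1.94 Å, is shorter than C3-C4, 2.35 Å, and C9-C8 is further along than C3-C4 at the transition state of the endo para path. The meta paths come to C9-C4 at the transition state of the exo meta path, 2.35 Å, is longer than C3-C8, 1.96 Å, and C3-C8 at the transition state of the endo meta path, 1.97 Å, is shorter than C9-C4, 2.29 Å.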